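Notes to self, reading the drawing: `[nH]1c2c(-c3ccc(cc3)F)cccc2[cH:4][c:8](c1=O)[O-:3].[CH3:6][Cl:9]>>c1cc(-c2c3[nH]c([c:8]([O:3][CH3:6])[cH:4]c3ccc2)=O)ccc1F.[Cl-:9]`. In the substrate, O3 carries the negative charge and sits on C8. C8 is a ring carbon with two ring neighbours: C4, which bears one hydrogen, and the carbonyl carbon, which is itself bonded to the ring nitrogen and its hydrogen. In the chloromethane, C6 bears three hydrogens and Cl9. Comparing the two sides, O3-C6 forms and C6-Cl9 breaks. In the product C6 is a methyl group on O3, and Cl9 stands alone as chloride. In kind, the step is an SN2 attack on an alkyl halide by an aryloxide.

Open questions for this step: how high does the barrier lie? Does one number describe it, or does the number move with the kind of energy? And how far does it move with the choice of zero?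

Convention for everything below: values are gas-phase electronic energy, measured from the isolated molecules, except where stated. The source of the energies and coordinates is OrbMol v2, a neural network potential. The saddle point of this step carries an 8.7 kcal/mol barrier, in electronic energy, above the separate molecules. A single initial conformer stands behind the barrier.

Next, the kind of energy. Reminder on the low modes: each vibration's entropy is placed between that of a harmonic oscillator and that of a free rotor, the softer the vibration the closer to the rotor, while zero-point energy and enthalpy stay harmonic. Free energy (298 K and 1 atm, low modes after Grimme) instead of electronic energy raises the barrier from the isolated molecules by 11.6 kcal/mol. The same saddle point then carries a 20.3 kcal/mol barrier, in free energy, above the separated molecules.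

Now the zero: from where is the barrier counted? Two partners allow two choices, the separated molecules or the two held together as one minimum. From the two partners' complex the electronic barrier is 10.5 kcal/mol higher than from the separate molecules. The step then carries a 19.2 kcal/mol barrier, in electronic energy, above the two partners' complex. For the free energy, the same saddle point shows a 20.3 kcal/mol barrier, in free energy, above the complex of the two partners. The potential was trained to match ωB97M-V/def2-TZVPD.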